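Let us put the step on the board: `CC/[N:6]=[C:2](\C)[N:9](CC(=O)OC)[C:1](C)=O>>CC[N:6](/[C:2](C)=[N:9]/CC(=O)OC)[C:1](C)=O`. C1-N6 has to form and C1-N9 has to break. The step drawn here, read from left to right, is a 1,3-shift of an acyl group between the two nitrogens of an amidine. C1 is the acyl carbon, with its methyl group and its carbonyl oxygen, and in the reactant it is bonded to N9, the nitrogen that also carries the methylene group of the methyl ester. N6 carries the ethyl group and is joined to C2 by the double bond of the drawing.

The amidine has to change as well. N9-C2 rises to a double bond and C2-N6 drops to a single bond. The chain N6, C2, N9 stays connected throughout, and the acyl group passes from one end of it to the other.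

The saddle point and the minima on both sides are optimised at B3LYP-D3(BJ)/def2-SVP, and every other level we take up here is a single point on those structures. So we have two questions on the board. How high is the barrier at each level, and how far does each value lie from the one at the level of the geometry? And where do the two sides of the step lie relative to each other?

Energies are given in electronic energy at B3LYP-D3(BJ)/def2-SVP in the gas phase, unless something else is named, and a barrier is counted from the reactant at its lowest located minimum. The calculation gives a 30.0 kcal/mol barrier in electronic energy above the reactant at its lowest located minimum at B3LYP-D3(BJ)/def2-SVP in the gas phase. Between the two sides of the step we have a 0.7 kcal/mol reaction energy in electronic energy between the separate, relaxed molecules of the two sides at B3LYP-D3(BJ)/def2-SVP in the gas phase.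

Next we change the basis set alone and write B3LYP-D3(BJ)/def2-TZVP on the board. The step now has a 29.7 kcal/mol barrier in electronic energy above the reactant at its lowest located minimum at B3LYP-D3(BJ)/def2-TZVP//B3LYP-D3(BJ)/def2-SVP in the gas phase. For its two sides we note a 0.0 kcal/mol reaction energy in electronic energy between the separate, relaxed molecules of the two sides at B3LYP-D3(BJ)/def2-TZVP//B3LYP-D3(BJ)/def2-SVP in the gas phase. Going from B3LYP-D3(BJ)/def2-SVP to B3LYP-D3(BJ)/def2-TZVP//B3LYP-D3(BJ)/def2-SVP, in electronic energy in the gas phase, moves the barrier, counted from the reactant at its lowest located minimum, by 0.3 kcal/mol, which counts as about the same.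

Now we turn to PBE0-D3(BJ)/def2-SVP. Here the step has a 28.0 kcal/mol barrier in electronic energy above the reactant at its lowest located minimum at PBE0-D3(BJ)/def2-SVP//B3LYP-D3(BJ)/def2-SVP in the gas phase. Its two sides stand at a 0.5 kcal/mol reaction energy in electronic energy between the separate, relaxed molecules of the two sides at PBE0-D3(BJ)/def2-SVP//B3LYP-D3(BJ)/def2-SVP in the gas phase. Going from B3LYP-D3(BJ)/def2-SVP to PBE0-D3(BJ)/def2-SVP//B3LYP-D3(BJ)/def2-SVP, in electronic energy in the gas phase, lowers the barrier, counted from the reactant at its lowest located minimum, by 2.1 kcal/mol.

We keep that name and change the basis set, which brings us to PBE0-D3(BJ)/def2-TZVP. We write down a 27.9 kcal/mol barrier in electronic energy above the reactant at its lowest located minimum at PBE0-D3(BJ)/def2-TZVP//B3LYP-D3(BJ)/def2-SVP in the gas phase, and beside it a -0.2 kcal/mol reaction energy in electronic energy between the separate, relaxed molecules of the two sides at PBE0-D3(BJ)/def2-TZVP//B3LYP-D3(BJ)/def2-SVP in the gas phase. Going from B3LYP-D3(BJ)/def2-SVP to PBE0-D3(BJ)/def2-TZVP//B3LYP-D3(BJ)/def2-SVP, in electronic energy in the gas phase, lowers the barrier, counted from the reactant at its lowest located minimum, by 2.1 kcal/mol.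

Two names remain on our list, and M06-2X/def2-TZVP comes next. The same structures give a 32.5 kcal/mol barrier in electronic energy above the reactant at its lowest located minimum at M06-2X/def2-TZVP//B3LYP-D3(BJ)/def2-SVP in the gas phase. For the two sides there is a -0.5 kcal/mol reaction energy in electronic energy between the separate, relaxed molecules of the two sides at M06-2X/def2-TZVP//B3LYP-D3(BJ)/def2-SVP in the gas phase. Going from B3LYP-D3(BJ)/def2-SVP to M06-2X/def2-TZVP//B3LYP-D3(BJ)/def2-SVP, in electronic energy in the gas phase, raises the barrier, counted from the reactant at its lowest located minimum, by 2.4 kcal/mol.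

The last entry on the board has a 29.3 kcal/mol barrier in electronic energy above the reactant at its lowest located minimum at ωB97X-D/6-311+G(d,p)//B3LYP-D3(BJ)/def2-SVP in the gas phase. Its two sides stand at a -0.1 kcal/mol reaction energy in electronic energy between the separate, relaxed molecules of the two sides at ωB97X-D/6-311+G(d,p)//B3LYP-D3(BJ)/def2-SVP in the gas phase. Going from B3LYP-D3(BJ)/def2-SVP to ωB97X-D/6-311+G(d,p)//B3LYP-D3(BJ)/def2-SVP, in electronic energy in the gas phase, moves the barrier, counted from the reactant at its lowest located minimum, by 0.8 kcal/mol, which counts as about the same.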